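Let us start at the reactant end of the path, with every bond still as drawn. On the left of the board stands `C/[CH:6]=[NH+:2]/[CH2-:1]`: a chain of three reacting atoms, C1, N2 and C6, with a formal negative charge on the methylene carbon C1, a formal positive charge on N2, and a methyl group on C6. On the right stands `O[CH3:4]`, where C4 carries the hydroxyl group and the hydrogen we call H4. The product is `C[CH2:6][NH:2][CH2:1][CH2:4]O`, an open chain.

What has to happen? We read it off the two drawings. C4-C1 forms, and that joins the two molecules carbon to carbon. C6-H4 forms, and C4-H4 breaks, so H4 leaves one carbon and ends on another. In the product drawing C6-N2 drops to a single bond, and both formal charges are gone. If we count the reacting atoms around, C1, N2, C6, H4 and C4, we get the ring of five atoms that the transition state has.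

That leaves us with questions. How high is the barrier? Where on the path does the transition state lie? Do the bond changes come in one go or in separate stages? And at the top, how does the new bond to hydrogen compare with the new carbon-carbon bond?

Two conventions go on the board before any number: bond orders are Wiberg bond orders in the IAO basis and charges are IAO charges, and energies are given in electronic energy at B3LYP-D3(BJ)/def2-SVP in the gas phase, unless something else is named, and a barrier is counted from the complex of the two partners.

Now we walk along. The place to stop is where H4 sits between its two carbons, and there we look at both of its distances and at the gap from C4 to C1. 26% into the stretch of the path in which the bonds change, the electronic energy at B3LYP-D3(BJ)/def2-SVP in the gas phase stands at 39.0 kcal/mol above the complex of the two partners; C4-C1 is 2.63 Å long (bond order 0.29), C6-H4 is 1.38 Å long (0.47), C4-H4 is 1.44 Å long (0.48).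

Where is the top? In the calculation, the transition state lies at 27% of the stretch of the path in which the bonds change, and judged by how far the bond changes have come, the transition state is central. Its height comes out as a 39.2 kcal/mol barrier in electronic energy above the complex of the two partners at B3LYP-D3(BJ)/def2-SVP in the gas phase. On the same geometry the second method gives a 38.3 kcal/mol barrier in electronic energy above the complex of the two partners at ωB97M-V/def2-TZVP//B3LYP-D3(BJ)/def2-SVP in the gas phase.

For the two new bonds at that top, C6-H4 is further along than C4-C1 at the transition state. On the question of stages, along the path the bonds change in one stage.

What remains is the product side. There we look again at the carbon-carbon distance, and at what is left between H4 and the carbon it came from. 77% into the stretch of the path in which the bonds change, the electronic energy at B3LYP-D3(BJ)/def2-SVP in the gas phase stands at 8.5 kcal/mol above the complex of the two partners; C4-C1 is 2.21 Å long (bond order 0.75), C6-H4 is 1.10 Å long (0.91), C4-H4 is 2.09 Å long (0.03).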